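The groups at the reacting atoms can be read off the drawing: `c1cc([C:7]2=[CH:5][C:1](=[O:6])[C:4](=[O:8])[O:9]2)ccc1C1CC1>>c1cc([C:7]([CH:5]=[C:1]=[O:6])=[O:9])ccc1C1CC1.[C-:4]#[O+:8]`. The step drawn here, read from left to right, is a loss of carbon monoxide from a furan-2,3-dione to an alpha-oxoketene. The reactant holds a five-membered ring of C1, C4, O9, C7 and C5. C4 carries O8 as a carbonyl oxygen and is bonded to the ring oxygen O9 on one side and to C1 on the other. C1 carries O6 as a further carbonyl oxygen, which places two carbonyl carbons next to each other in the ring. C5 bears one hydrogen and is joined to C7 by a double bond. C7 also bears O9 and a phenyl ring, and that phenyl ring has a cyclopropyl group para to C7. Two bonds break: O9-C4 and C4-C1. C4 leaves with O8 as carbon monoxide, drawn with a formal negative charge on C4 and a formal positive charge on O8, and C4-O8 rises to a triple bond. The other product is an open chain running from C7 through C5 and C1 to O6. O9-C7 rises to a double bond, and O9 is now a carbonyl oxygen on C7. C5-C7 drops to a single bond. C1-C5 rises to a double bond, and C1 is bonded to C5 and O6 alone, by two double bonds. No structure was relaxed in a solvent model: each such model acts on the gas-phase geometries as they are; a barrier is counted from the reactant at its lowest located minimum; the level is B3LYP-D3(BJ)/def2-SVP throughout, and the kind of energy is electronic. For this step the calculation gives a barrier of 32.5 kcal/mol in a conductor-like polarizable continuum model of acetonitrile and of 33.7 kcal/mol in the SMD (solvation model based on density) continuum model of acetonitrile: the change of model shifts the barrier by +1.2 kcal/mol. With 368 steps of this class counted, the shifts centre on a median of +1.2 kcal/mol, with eight of ten inside +0.9 kcal/mol to +1.5 kcal/mol; this step belongs to those counted and lies within that span. Turning to a further step of this class, its barrier in the conductor-like model of acetonitrile plus 1.2 kcal/mol stands for the one in the SMD model of acetonitrile; the margin that goes with the estimate is 0.3 kcal/mol, the span's greatest distance from the median; the margin speaks of the shift alone and leaves open whether either model is right. Put to this step, the rule gives 32.5 kcal/mol plus 1.2 kcal/mol, or 33.7 kcal/mol: to the tenth the barrier computed in the SMD model of acetonitrile; with nothing added the gap would be 1.2 kcal/mol.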